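Let us begin with what the forecaster could see and what it could not. It had the structures in front of it, the bonds that change, the level and the medium. It had no energy, no length and no charge from the calculation. For the moment you sit in the same seat.

Here is the step as drawn: `CC[S+:2]([CH2:8][CH3:5])[CH-:1]c1ccoc1>>[CH2:5]=[CH2:8].CC[S:2][CH2:1]c1ccoc1`. As drawn, from left to right, this step is an alpha',beta elimination of a free sulfonium ylide over five centres, the ylide carbon taking the beta hydrogen, giving an alkene and a sulfide.

What can you read off the drawing? S2 carries the positive formal charge, and C1, bonded to it, carries the negative one. C1 also bears the furan ring. S2 holds two ethyl groups, and in the reacting one C8 is bonded to sulfur while C5 is the outer carbon. H5 is bonded to C5. Three bonds form or break as drawn: H5-C1 forms, H5-C5 breaks and C8-S2 breaks. C5-C8 rises to a double bond, which gives the alkene, and S2 ends up in a neutral sulfide.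

What would you make of this with no number at hand? The forecaster reasoned that C1 would be a weakened base, stabilised by the furan ring and the positive sulfur. It judged the hydrogen on C5 to be an ordinary unactivated alkyl hydrogen. It expected that pulling this hydrogen off would need considerable stretching of the carbon-hydrogen bond before charge could reach the departing carbon-sulfur bond. The forecaster argued that the cyclic arrangement would force a bent transfer of the hydrogen, and it thought this would add a further cost. The forecaster concluded that the barrier would be somewhat elevated by the stabilised carbanion.

And the transition state? The forecaster mistakenly took the two carbons to be of comparable basicity, though the stabilised C1 is a much weaker base than a carbanion at C5 would be, and reasoned that they should share the hydrogen roughly symmetrically. It expected H5-C5 to be a little shorter than H5-C1. The forecaster pictured a central transition state between reactant and product.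

Now the calculation. Here the level is ωB97M-V/def2-TZVP//B3LYP-D3(BJ)/def2-SVP in the gas phase, energies are told in free energy (low modes after Grimme, 1 M) and a barrier is measured from the minimum at the reactant end of the path, save where something else is named. How high is the climb? The calculation gives a 19.2 kcal/mol barrier in free energy (low modes after Grimme, 1 M) above the minimum at the reactant end of the path at ωB97M-V/def2-TZVP//B3LYP-D3(BJ)/def2-SVP in the gas phase. The blind forecast of 27.0 kcal/mol for the barrier in free energy (low modes after Grimme, 1 M) above the minimum at the reactant end of the path at ωB97M-V/def2-TZVP//B3LYP-D3(BJ)/def2-SVP in the gas phase was 7.8 kcal/mol too high. And from one end of the step to the other? Next comes a -27.4 kcal/mol reaction energy in free energy (low modes after Grimme, 1 M) between the minima at the two ends of the path at ωB97M-V/def2-TZVP//B3LYP-D3(BJ)/def2-SVP in the gas phase.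

Turn to the geometry. Where does the travelling hydrogen stand? You start from H5-C5 measuring 1.10 Å at the reactant end of the path. Then comes H5-C5 measuring 1.23 Å at the transition state. The forecast of 1.32 Å for H5-C5 was 0.09 Å too long, which counts as a hit. What about the receiving side? The computed structure there has H5-C1 measuring 1.10 Å at the product end of the path. Set against it is H5-C1 measuring 1.65 Å at the transition state. The forecast of 1.42 Å for H5-C1 was 0.23 Å too short.

The sulfur side of the step remains. The path opens with C8-S2 measuring 1.89 Å at the reactant end of the path and passes through C8-S2 measuring 2.43 Å at the transition state. One angle belongs here too: the optimised structure carries an angle H5-C5-C8-S2 of 2° at the transition state.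

How far has each bond come? For this question, by bond order is meant the Wiberg bond order in the IAO basis, by charge the IAO charge, at B3LYP-D3(BJ)/def2-SVP. The saddle structure carries H5-C1 with a bond order of 0.27 at the transition state, H5-C5 with a bond order of 0.66 and C8-S2 with a bond order of 0.37. Between the two carbons of the alkene stands C5-C8 with a bond order of 1.30.

Now the charges. The pair for sulfur runs from 0.71 e on S2 at the reactant end of the path to 0.40 e on S2 at the transition state. The pair for the ylide carbon runs from -0.60 e on C1 at the reactant end of the path to -0.42 e on C1 at the transition state.

What share of the way to the products has been covered? H5-C1 has covered 29% of the way to its product bond order, while H5-C5 has covered 30% of the way to its product bond order. On the sulfur side, C8-S2 has covered 54% of the way to its product bond order. The forecaster's guess that the carbon-hydrogen bond would have to stretch first does not hold: by this measure C8-S2 is ahead of H5-C5. On average the three forming and breaking bonds stand at 38% of their change in bond order. As for the shape of the profile, the path has a single stage. And where on the path does the saddle point lie? The blind forecast that the transition state would be central does not hold: the transition state is early.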